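Let me look at what is drawn. One molecule is `[N-:3]=[N+:1]=[O:7]`. I read it as a chain of three atoms: N3 at one end, N1 in the middle, O7 at the other end. The second molecule is `C[C:4](C)=[CH:9][N+](=O)[O-]`. Its double bond joins C4 and C9. C4 bears two methyl groups. C9 bears one hydrogen and the nitro group. So the two ends of this double bond differ. The chain also has two different ends, one nitrogen and one oxygen. I count two ways to join them.

One pairing joins O7 to C4 and N3 to C9: `[N-:3]=[N+:1]=[O:7].C[C:4](C)=[CH:9][N+](=O)[O-]>>C[C:4]1(C)[O:7][N:1]=[N:3][C@H:9]1[N+](=O)[O-]`. I name it for the atom that ends up on the nitro-bearing carbon: the nitro-bearing carbon at nitrogen path. The other pairing joins O7 to C9 and N3 to C4: `[N-:3]=[N+:1]=[O:7].C[C:4](C)=[CH:9][N+](=O)[O-]>>C[C:4]1(C)[N:3]=[N:1][O:7][C@@H:9]1[N+](=O)[O-]`. That one is the nitro-bearing carbon at oxygen path. I write down the two products, `C[C:4]1(C)[O:7][N:1]=[N:3][C@H:9]1[N+](=O)[O-]` and `C[C:4]1(C)[N:3]=[N:1][O:7][C@@H:9]1[N+](=O)[O-]`. Each is a ring of five atoms holding C4, C9, N3, N1 and O7. In one ring O7 sits next to the carbon with the methyl groups. In the other ring O7 sits next to the carbon with the nitro group. Two bonds form on each path. O7-N1 drops to a single bond on each path. C4-C9 drops to a single bond too.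

Which pairing has the lower barrier? I have a blind forecast to lay beside the drawing. The forecaster reasoned that N3 would be the nucleophilic end of the chain, probably mistakenly, as in nitrous oxide that end is usually taken to be the oxygen. It reasoned that O7 would be the electrophilic end, probably also mistakenly, as that end is usually taken to be the terminal nitrogen. The forecaster thought that the nitro group would make C4 the carbon a nucleophile adds to. A filled orbital of the chain should then meet an empty orbital concentrated on C4. From those premises, the forecaster expected that pairing N3 with C4 would be preferred on electronic grounds. The forecaster judged that the two methyl groups on C4 would work against that pairing. The forecaster expected that the electronic preference would still decide and that the nitro-bearing carbon at oxygen path would have the lower barrier, by a gap trimmed by those methyl groups.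

For the energies, here the level is ωB97M-V/def2-TZVP//B3LYP-D3(BJ)/def2-SVP in the gas phase, energies are told in electronic energy and a barrier is measured from the separated molecules, save where something else is named. The blind forecast that the nitro-bearing carbon at oxygen path would have the lower barrier does not hold: the barrier in electronic energy above the separated molecules at ωB97M-V/def2-TZVP//B3LYP-D3(BJ)/def2-SVP in the gas phase on the nitro-bearing carbon at nitrogen path, 30.1 kcal/mol, is lower than that on the nitro-bearing carbon at oxygen path, 33.5 kcal/mol. On the gap itself, the blind forecast of 3.0 kcal/mol for the gap by which the nitro-bearing carbon at oxygen path would lie below the other, both barriers taken in electronic energy above the separated molecules at ωB97M-V/def2-TZVP//B3LYP-D3(BJ)/def2-SVP in the gas phase, came out 6.4 kcal/mol too large.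

Now I want the geometry behind those barriers. At each saddle point the reacting atoms form a ring of five atoms. One convention for what comes next: bond orders are Wiberg bond orders in the IAO basis, at B3LYP-D3(BJ)/def2-SVP. I begin with the pairing that puts nitrogen on the nitro-bearing carbon. The optimised structure has 2.05 Å for O7-C4 and 2.01 Å for N3-C9 at the transition state of the nitro-bearing carbon at nitrogen path. O7-C4 has covered 38% of the way to its product bond order, and N3-C9 has covered 44% of the way to its product bond order.

I turn to the other pairing. Its saddle point shows 2.03 Å for O7-C9 and 1.95 Å for N3-C4 at the transition state of the nitro-bearing carbon at oxygen path. O7-C9 has covered 35% of the way to its product bond order, and N3-C4 has covered 49% of the way to its product bond order.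

Where do these saddle points stand along their paths? The transition state is central in both paths.

I put the two saddle points on their common zero. The barrier in electronic energy above the separated molecules at ωB97M-V/def2-TZVP//B3LYP-D3(BJ)/def2-SVP in the gas phase of the nitro-bearing carbon at nitrogen path lies 3.4 kcal/mol below that of the nitro-bearing carbon at oxygen path. The nitro-bearing carbon at nitrogen path is favoured over the nitro-bearing carbon at oxygen path, of the paths computed.

I look at one further pair of barriers: the barrier in electronic energy above the separated molecules at B3LYP-D3(BJ)/def2-SVP in the gas phase on the nitro-bearing carbon at nitrogen path, 25.8 kcal/mol, is lower than that on the nitro-bearing carbon at oxygen path, 29.1 kcal/mol.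

Now I go on to the two rings at the end of the paths. The reaction energy in electronic energy between the separate, relaxed molecules of the two sides at ωB97M-V/def2-TZVP//B3LYP-D3(BJ)/def2-SVP in the gas phase on the nitro-bearing carbon at nitrogen path, -9.5 kcal/mol, is higher than that on the nitro-bearing carbon at oxygen path, -13.3 kcal/mol.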